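Which bonds have to be made and which broken in `Fc1cccc([C:1]([CH:3]=[CH2:7])=[N+:2]=[N-:4])c1>>Fc1cccc([C:1]2=[CH:3][CH2:7][N:4]=[N:2]2)c1`? The step drawn here, read from left to right, is a 1,5-electrocyclisation of a vinyldiazo compound to a 3H-pyrazole.

What is the molecule on the left? It is an open-chain vinyldiazo compound. C1 is the diazo carbon, N2 is the inner diazo nitrogen with the formal positive charge, and N4 is the terminal nitrogen with the formal negative charge. The vinyl group on C1 runs through C3 to the terminal methylene carbon C7. C1 also carries a phenyl ring, with fluorine meta to the point of attachment.

What is the molecule on the right? It holds a five-membered ring, running from C1 through C3, C7, N4 and N2 back to C1, and it carries no formal charge.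

Which bond is new? C7-N4 forms and closes the ring, joining the terminal carbon of the vinyl group to the terminal nitrogen of the diazo group. It is the one new bond, and none is lost outright.

What becomes of the bonds that remain? C3-C7 drops to a single bond. C1-C3 rises to a double bond. The carbon-nitrogen bond at the diazo carbon is drawn double on the left and single on the right.

For both reaction energies the reactant side's energy is taken off the product side's: a difference between the reactant and the product, each at its lowest located minimum; energies, geometries and harmonic frequencies alike come from B3LYP-D3(BJ)/def2-SVP, gas phase; throughout this class one molecule becomes another; 298.15 K, every species an ideal gas at 1 atm. In electronic energy the reaction energy is -8.4 kcal/mol, in free energy -5.6 kcal/mol: this step's correction comes to +2.8 kcal/mol. Of this correction +0.4 kcal/mol is zero-point energy and thermal enthalpy and +2.4 kcal/mol the entropy term.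

Across all classes, over 14,077 computed steps in which one molecule becomes another (none larger than 26 non-hydrogen atoms), around a median of 0.0 kcal/mol, four in five of the corrections lie from -1.7 kcal/mol to +2.8 kcal/mol; so a step of no known class is estimated by its electronic reaction energy unchanged, with 2.8 kcal/mol as the margin. Counting this class alone, 97 steps give a median correction of +1.8 kcal/mol, four in five between +1.0 kcal/mol and +2.4 kcal/mol; this step lies over that range. To estimate the reaction energy in free energy of a further step of this class, add 1.8 kcal/mol to its electronic reaction energy and allow 0.8 kcal/mol, that range's farthest reach from its median; it is the correction's spread that the margin measures: how accurate the reaction energy is at this level is another matter.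

On this step the coarser rule adds nothing: -8.4 kcal/mol against -5.6 kcal/mol computed, 2.8 kcal/mol apart, inside the coarser rule's margin of 2.8 kcal/mol. With the class's median instead, -8.4 kcal/mol plus 1.8 kcal/mol makes -6.6 kcal/mol, 1.0 kcal/mol away from the computed -5.6 kcal/mol, outside the class's margin of 0.8 kcal/mol; here the class's rule comes nearer.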